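Which bonds get made and which get broken, by atom label, in `FC(F)(F)[N+:1]([CH-:9][CH:3]=[CH2:5])=[CH2:2]>>FC(F)(F)[N:1]1[CH:9]=[CH:3][CH2:5][CH2:2]1`? As drawn, from left to right, this step is a 1,5-electrocyclisation of a C-vinyl azomethine ylide. C2-C5 is the one new bond, and the drawing shows no link between two atoms gone on the product side. N1-C2 drops to a single bond, C3-C5 drops to a single bond, and C9-C3 rises to a double bond. On the left stands an open chain: N1 carries a formal plus charge, a trifluoromethyl group, a double bond to the methylene carbon C2 and a single bond to C9. C9 carries a formal minus charge and one hydrogen, and is bonded to C3, which is double-bonded to the methylene end C5. On the right stands a neutral five-membered ring of N1, C9, C3, C5 and C2, with the trifluoromethyl group on an uncharged N1. The two carbons of the new bond, C2 and C5, each carry two hydrogens and no substituent. Reaction energies are differences between the reactant and the product, each at its lowest located minimum; the two levels differ in how the energy is computed, not in the structures: the geometries are those of B3LYP-D3(BJ)/def2-SVP; the energies are electronic, in the gas phase. The reaction energy of this step is -49.8 kcal/mol at B3LYP-D3(BJ)/def2-SVP, -48.0 kcal/mol at B3LYP-D3(BJ)/def2-TZVP; that is a shift of +1.8 kcal/mol. For this class (124 counted steps), the same change of level shifts the reaction energy by +2.9 kcal/mol in the median, by +2.3 kcal/mol to +3.9 kcal/mol in eight of ten; this step, one of those counted, lies under that span. With a further step of this class in hand, the estimate of the reaction energy at B3LYP-D3(BJ)/def2-TZVP is the value at B3LYP-D3(BJ)/def2-SVP plus 2.9 kcal/mol, usually to within 1.0 kcal/mol, that span's farthest reach from its median; the margin is on the shift between the two levels alone, not on how accurate either level is. This step by the rule: -49.8 kcal/mol plus 2.9 kcal/mol comes to -46.9 kcal/mol; the calculation at B3LYP-D3(BJ)/def2-TZVP has -48.0 kcal/mol; the difference, 1.1 kcal/mol, is outside the margin.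

How often such an estimate holds was counted on some computed cases of the class; for further cases it may hold less often.

On the same geometries the more reliable ωB97M-V/def2-TZVP gives this step a reaction energy of -58.5 kcal/mol.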